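The bonds to be made and broken are read from the labelled reaction, `COC(=O)[C@:3]12[C@@](C)(C=O)C[C@H:8]([CH:6]=[CH:5]1)[O:9][C:2]2=O>>COC(=O)[C:3]1=[CH:5][CH:6]=[CH:8]C[C@]1(C)C=O.O=[C:2]=[O:9]`. The step drawn here, read from left to right, is a retro-Diels-Alder loss of carbon dioxide from the bicyclic adduct of a 2-pyrone and an alkene. Two bonds break, C3-C2 and C8-O9, and no bond forms between atoms that are unbonded in the reactant. The reactant is a bicyclic lactone whose bridgeheads are C3 and C8. Three bridges join them: C2 and O9 of the lactone, with C2 carrying a carbonyl oxygen; the alkene carbons C5 and C6, with C5 bound to C3 and C6 bound to C8; and a saturated pair of carbons. In that saturated bridge, the carbon bound to C3 bears a methyl group and a formyl group, and the carbon bound to C8 is a methylene group. C3 also bears a methyl ester group, and C8 bears one hydrogen. Removal of C2 and O9 leaves a six-membered carbon ring made of C3, C5, C6, C8 and the two saturated carbons. In this ring C3-C5 rises to a double bond and C6-C8 rises to a double bond, while C5-C6 drops to a single bond, which gives a conjugated cyclohexadiene with the methyl ester group on C3, one end of the diene. The carbon dioxide molecule consists of C2, O9 and the carbonyl oxygen of C2, and O9-C2 rises to a double bond. Barriers are told in electronic energy, at B3LYP-D3(BJ)/def2-SVP; the structures are the gas-phase ones throughout, and a solvent model is laid on them in single-point calculations; a barrier is counted from the reactant at its lowest located minimum. This step's barrier stands at 28.6 kcal/mol in the gas phase and at 28.3 kcal/mol in a conductor-like polarizable continuum model of toluene, and the shift is -0.3 kcal/mol. Taking the 400 counted steps of the class together, eight of ten shifts lie from -1.2 kcal/mol to -0.3 kcal/mol, around a median of -0.9 kcal/mol; this step, itself counted, lies at the upper edge of that span. Turning to a further step of this class, the class's rule gives that step's barrier in the conductor-like model of toluene as the one in the gas phase less 0.9 kcal/mol, plus or minus 0.6 kcal/mol, the span's greatest distance from the median; no error of a continuum model is in that margin, only the spread of the shift; the margin of this class is larger than half of its median shift (0.6 kcal/mol against 0.9 kcal/mol): in eight of ten counted steps the barrier shifts the same way, by -1.2 kcal/mol at one end and -0.3 kcal/mol at the other. Taking this step as the case, 28.6 kcal/mol less 0.9 kcal/mol is 27.7 kcal/mol; the calculation in the conductor-like model of toluene gives 28.3 kcal/mol; the gap, 0.6 kcal/mol, lies inside the margin; with nothing taken off the gap would be 0.3 kcal/mol: on this step the rule does worse than leaving the barrier as it is.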